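`CS[C:3](=[S:2])[O:6][CH2:1][C@@H:7](C)C(F)(F)F`

Start with the reactant and look at what sits on and next to its reacting atoms. You find C3 carrying a methylthio group, a double bond to the sulfur S2 and a single bond to the oxygen O6. From O6 the chain runs on to the methylene carbon C1, and C1 is joined to C7. What does C7 bear? A methyl group, a trifluoromethyl group and one hydrogen, H7, so C7 is a stereocentre as drawn. Written out with its labels, the reaction is `CS[C:3](=[S:2])[O:6][CH2:1][C@@H:7](C)C(F)(F)F>>CS[C:3]([SH:2])=[O:6].C[C:7](C(F)(F)F)=[CH2:1]`. The step drawn here, read from left to right, is a Chugaev elimination.

One molecule goes in and two come out, so which bonds must change? Follow H7 and you have the answer to the one bond that forms: H7 leaves C7 and ends on S2, so H7-C7 breaks and H7-S2 forms. The other bond that breaks is C1-O6, which cuts the carbon chain away from the oxygen. Three further bonds change their order. C7-C1 rises to a double bond. O6-C3 rises to a double bond, and C3-S2 drops to a single bond. Where do the reacting atoms stand at the saddle point? S2, C3, O6, C1, C7 and H7 form a ring of six atoms there. Two molecules leave the step: `CS[C:3](=[O:6])[SH:2]`, with C3 still bearing its methylthio group, and the alkene `[CH2:1]=[C:7](C)C(F)(F)F`, with C7 still bearing its methyl and trifluoromethyl groups and C1 now a methylene end.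

Electronic energies in the gas phase, barriers from the reactant at its lowest located minimum; both levels on geometries from B3LYP-D3(BJ)/def2-SVP. -2.0 kcal/mol: by so much this step's barrier moves from M06-2X/def2-TZVP, 47.8 kcal/mol, to ωB97M-V/def2-TZVP, 45.8 kcal/mol. Among the 105 steps of its class computed alike the median move is -1.6 kcal/mol; between -2.0 kcal/mol and -1.1 kcal/mol lie eight of ten: this step lies at the lower edge of that span. Add the class's median to a barrier at M06-2X/def2-TZVP: in eight of ten or more of these steps the sum lay within 0.5 kcal/mol of the barrier at ωB97M-V/def2-TZVP; on a next step of the class allow for as much. For this step too the sum came within the allowance: 46.2 kcal/mol, 0.4 kcal/mol from its barrier at ωB97M-V/def2-TZVP; with nothing added the two barriers lie 2.0 kcal/mol apart; this step is itself among the 105 steps counted.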